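`C=CC[N+:6](=[CH2:8])[O-:4].C1CC1[CH:5]=[CH2:1]>>C=CC[N:6]1[CH2:8][CH2:1][C@@H:5](C2CC2)[O:4]1`

`C=CC[N+:6](=[CH2:8])[O-:4].FC(F)(F)[CH:5]=[CH2:1]>>C=CC[N:6]1[CH2:8][CH2:1][C@@H:5](C(F)(F)F)[O:4]1`

As drawn, from left to right, either reaction is a 1,3-dipolar cycloaddition of a nitrone to an alkene.

One group is all that differs between the two: C5 of the alkene carries a cyclopropyl group in the cyclopropyl member and a trifluoromethyl group in the trifluoromethyl member. The nitrone is the same molecule in each. Its N6 carries an allyl group, a double bond to the methylene carbon C8, and a single bond to O4, with the formal positive charge on N6 and the negative one on O4. The alkene partner has a methylene end, C1, double-bonded to C5. In both members, two new bonds form: C8-C1 and O4-C5. No bond is drawn as breaking outright; C8-N6 drops to a single bond, and C1-C5 drops to a single bond. The changed group stands directly on a reacting atom: C5 takes the new bond to O4. The allyl group stays on N6, and its double bond plays no part in the drawn change. Each product is a saturated five-membered ring of N6, C8, C1, C5 and O4, with the formal charges gone. C5 is a stereocentre as drawn.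

One set of geometries, from B3LYP-D3(BJ)/def2-SVP, serves both levels; the zero of both barriers is the separated molecules; gaps of 1.0 kcal/mol or less are left uncalled; the kind of energy and the medium stay the same throughout: electronic energy, in the gas phase.

At B3LYP-D3(BJ)/def2-SVP one finds a barrier of 7.4 kcal/mol for the cyclopropyl member and of 3.2 kcal/mol for the trifluoromethyl member; the gap is 4.2 kcal/mol, and the lower barrier is the trifluoromethyl member's.

The barriers at ωB97M-V/def2-TZVP are 12.8 kcal/mol for the cyclopropyl member and 9.6 kcal/mol for the trifluoromethyl member; the gap is 3.2 kcal/mol, and the lower barrier is the trifluoromethyl member's.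

Set against B3LYP-D3(BJ)/def2-SVP, ωB97M-V/def2-TZVP moves the cyclopropyl member's barrier by +5.4 kcal/mol and the trifluoromethyl member's by +6.4 kcal/mol: the gap (the trifluoromethyl member's barrier less the cyclopropyl member's) goes from -4.2 kcal/mol to -3.2 kcal/mol and so moves by 1.0 kcal/mol.

Across 153 counted pairs of 197 reactions in this class, a gap moves by 0.6 kcal/mol in the median where a barrier moves by 5.3 kcal/mol (sizes alone), and by 1.2 kcal/mol or less in eight pairs of ten; the order that is called at B3LYP-D3(BJ)/def2-SVP, in 94 pairs, stands at ωB97M-V/def2-TZVP in 70, is turned round in none and is too close to call in 24; this pair is among those counted.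

With a further pair of the class in view, take the gap at B3LYP-D3(BJ)/def2-SVP as the estimate of the gap at ωB97M-V/def2-TZVP, usually to within 1.2 kcal/mol; a single barrier is another matter: its median move, 5.3 kcal/mol, is at least twice the gap's, 0.6 kcal/mol; these numbers leave aside how near either level comes to the truth.

Worked on this pair: a move of 1.0 kcal/mol, within the allowance of 1.2 kcal/mol; the pair's order holds: the trifluoromethyl member has the lower barrier at B3LYP-D3(BJ)/def2-SVP and at ωB97M-V/def2-TZVP.

How often such an estimate holds was counted on some computed cases of the class; for further cases it may hold less often.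

The members are compared by their endo transition states, and the exo ones are left out.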